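Start with what sits on the reacting atoms in `CC(C)(C)[N+:6](=[CH2:9])[O-:7].CC(=O)O[CH:4]=[CH2:5]>>CC(=O)O[C@@H:4]1[CH2:9][N:6](C(C)(C)C)[O:7][CH2:5]1`. N6 carries a tert-butyl group and is bonded to O7, which bears the formal negative charge, and to C9, a bare methylene end. C4 carries the acetoxy group, and its neighbour C5 is a bare terminal methylene.

The step drawn here, read from left to right, is a 1,3-dipolar cycloaddition of a nitrone to an alkene.

Reading the drawing across, C9-C4 forms and O7-C5 forms, closing a five-membered ring of C4, C9, N6, O7 and C5. C9-N6 drops to a single bond and C4-C5 drops to a single bond.

The forecaster reasoned that the tert-butyl group on N6 would get in the way of the approach. It thought that the reverse pairing of the ends would suit this alkene better. The forecaster concluded that the barrier should stand above that of a well-matched addition. The forecaster reasoned that the two new sigma bonds should outweigh the pi bonds lost. It expected the cost of closing the ring and of losing the charge-separated nitrone to eat into that gain. The forecaster mistakenly placed the tert-butyl group beside the acetate-bearing carbon, though C9 lies between N6 and C4, and so expected that group to temper the gain further.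

What follows is electronic energy at ωB97M-V/def2-TZVP on geometries from B3LYP-D3(BJ)/def2-SVP in the gas phase, with each barrier counted from the separated molecules, wherever nothing else is named. The calculation gives a 13.3 kcal/mol barrier at ωB97M-V/def2-TZVP//B3LYP-D3(BJ)/def2-SVP in the gas phase, in electronic energy, above the separated molecules. The blind forecast of 19.0 kcal/mol for the barrier in electronic energy above the separated molecules at ωB97M-V/def2-TZVP//B3LYP-D3(BJ)/def2-SVP in the gas phase was 5.7 kcal/mol too high.

Now for the other kinds of energy at the same saddle point. Next on the ladder comes a 15.0 kcal/mol barrier at ωB97M-V/def2-TZVP//B3LYP-D3(BJ)/def2-SVP in the gas phase, in electronic energy with zero-point energy, above the separated molecules. The enthalpy of activation is the difference in enthalpy between the saddle point and the separated molecules, the heat term a chemist would use for the climb. That climb comes out as a 14.2 kcal/mol barrier at ωB97M-V/def2-TZVP//B3LYP-D3(BJ)/def2-SVP in the gas phase, in enthalpy, above the separated molecules. The free-energy rungs open with a 28.6 kcal/mol barrier at ωB97M-V/def2-TZVP//B3LYP-D3(BJ)/def2-SVP in the gas phase, in free energy (harmonic, 1 atm), above the separated molecules. Treating the low modes gives a 29.2 kcal/mol barrier at ωB97M-V/def2-TZVP//B3LYP-D3(BJ)/def2-SVP in the gas phase, in free energy (low modes after Grimme, 1 atm), above the separated molecules. The change of standard state brings a 26.7 kcal/mol barrier at ωB97M-V/def2-TZVP//B3LYP-D3(BJ)/def2-SVP in the gas phase, in free energy (harmonic, 1 M), above the separated molecules and a 27.3 kcal/mol barrier at ωB97M-V/def2-TZVP//B3LYP-D3(BJ)/def2-SVP in the gas phase, in free energy (low modes after Grimme, 1 M), above the separated molecules.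

Now keep the structures and change the method. One set of structures, the saddle point and the minima on both sides as optimised at B3LYP-D3(BJ)/def2-SVP, gives a barrier in electronic energy above the separated molecules in the gas phase of 7.7 kcal/mol at B3LYP-D3(BJ)/def2-SVP, 7.1 kcal/mol at B3LYP-D3(BJ)/6-31G(d), 13.3 kcal/mol at B3LYP-D3(BJ)/def2-TZVP, 11.1 kcal/mol at PBE0-D3(BJ)/def2-TZVP and 13.3 kcal/mol at ωB97M-V/def2-TZVP. With B3LYP-D3(BJ)/def2-SVP as the reference, B3LYP-D3(BJ)/6-31G(d)//B3LYP-D3(BJ)/def2-SVP moves the barrier, counted from the separated molecules, by no more than 0.6 kcal/mol, in electronic energy in the gas phase: the two values count as about the same. With B3LYP-D3(BJ)/def2-SVP as the reference, B3LYP-D3(BJ)/def2-TZVP//B3LYP-D3(BJ)/def2-SVP gives a barrier, counted from the separated molecules, that is 5.6 kcal/mol higher, in electronic energy in the gas phase. With B3LYP-D3(BJ)/def2-SVP as the reference, PBE0-D3(BJ)/def2-TZVP//B3LYP-D3(BJ)/def2-SVP gives a barrier, counted from the separated molecules, that is 3.4 kcal/mol higher, in electronic energy in the gas phase.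

Surrounding medium comes last. Acetonitrile first: at B3LYP-D3(BJ)/def2-SVP, in electronic energy, a conductor-like polarizable continuum model of acetonitrile in place of the gas phase raises the barrier, counted from the separated molecules, by 2.9 kcal/mol, and at B3LYP-D3(BJ)/def2-SVP, in electronic energy, the SMD (solvation model based on density) continuum model of acetonitrile in place of the gas phase raises the barrier, counted from the separated molecules, by 1.8 kcal/mol. Then toluene: at B3LYP-D3(BJ)/def2-SVP, in electronic energy, a conductor-like polarizable continuum model of toluene in place of the gas phase raises the barrier, counted from the separated molecules, by 1.5 kcal/mol, and at B3LYP-D3(BJ)/def2-SVP, in electronic energy, the SMD (solvation model based on density) continuum model of toluene in place of the gas phase raises the barrier, counted from the separated molecules, by 1.2 kcal/mol.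

That leaves the finished ring. The step ends with a reaction energy of -26.0 kcal/mol at ωB97M-V/def2-TZVP//B3LYP-D3(BJ)/def2-SVP in the gas phase, in electronic energy, between the minima at the two ends of the path. The same path shows a reaction energy of -20.2 kcal/mol at B3LYP-D3(BJ)/def2-SVP in the gas phase, in electronic energy, between the minima at the two ends of the path. The two sides show a reaction energy of -34.7 kcal/mol at ωB97M-V/def2-TZVP//B3LYP-D3(BJ)/def2-SVP in the gas phase, in electronic energy, between the separate, relaxed molecules of the two sides. The blind forecast of -29.0 kcal/mol for the reaction energy in electronic energy between the separate, relaxed molecules of the two sides at ωB97M-V/def2-TZVP//B3LYP-D3(BJ)/def2-SVP in the gas phase was 5.7 kcal/mol too high.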